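In `C=C(N)[CH:1]=[CH2:5]` the reacting atoms are C1 and C5, the two carbons of a vinyl group; C1 is an inner carbon bonded to a further alkene carbon that bears an amino group and a terminal methylene, and C5 is the terminal methylene of the vinyl group. In `N[N:3]=[CH2:7]` the nitrogen N3 carries an amino group and is doubly bonded to the methylene carbon C7, which holds the hydrogen H7. The product `[H]/[C-:7]=[N+:3](\N)[CH:1](C(=C)N)[CH3:5]` tells which bonds change. C1-N3 forms, which leaves N3 with a formal positive charge. C7-H7 breaks, which leaves C7 with one hydrogen and a formal negative charge. C5-H7 forms, which turns C5 into a methyl group. C1-C5 drops to a single bond. The double bond between N3 and C7 is drawn in the product as in the reactant, and the amino-substituted alkene next to C1 stays untouched. One hydrogen thus passes from one molecule to the other in the same step in which the two are joined. How high is the saddle point of such a step, and how far does the answer depend on the level at which the energy is evaluated? A convention comes before any energy: unless something else is named, an energy here is an electronic energy at B3LYP-D3(BJ)/def2-SVP in the gas phase, and a barrier is counted from the separated molecules. All geometries were optimised at B3LYP-D3(BJ)/def2-SVP, and every other level is a single point on them. For this step the barrier in electronic energy above the separated molecules in the gas phase, always with the saddle point and the minima on both sides as optimised at B3LYP-D3(BJ)/def2-SVP, comes to 40.8 kcal/mol at B3LYP-D3(BJ)/def2-SVP, 47.1 kcal/mol at B3LYP/def2-SVP and 48.5 kcal/mol at ωB97M-V/def2-TZVP. The differences can be stated level by level, beginning with the same method without its D3(BJ) term: set against B3LYP-D3(BJ)/def2-SVP, B3LYP/def2-SVP//B3LYP-D3(BJ)/def2-SVP raises the barrier, counted from the separated molecules, by 6.2 kcal/mol, both in electronic energy in the gas phase. For the remaining level, set against B3LYP-D3(BJ)/def2-SVP, ωB97M-V/def2-TZVP//B3LYP-D3(BJ)/def2-SVP raises the barrier, counted from the separated molecules, by 7.7 kcal/mol, both in electronic energy in the gas phase.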